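`C=[C:8]1[O:3][C:1](=C)C[NH:4]1`

The bond to be made is N4-C1 and the bonds to be broken are C1-O3 and N4-C8 in `C=[C:8]1[O:3][C:1](=C)C[NH:4]1>>C=[C:1]1C[NH:4]1.C=[C:8]=[O:3]`, while C8-O3 rises to a double bond. In this step a carbon-nitrogen bond forms, a carbon-nitrogen bond breaks, a carbon-oxygen bond breaks and a carbon-oxygen single bond becomes a double bond; the steps of its class, steps that start from one molecule, taken from two public data sets and computed anew, all share this pattern of bonds between the same elements. In the steps of one class the same bonds change and the same ones share an atom; the members have at most 10 non-hydrogen atoms. The reactant `C=[C:1]1C[NH:4][C:8](=C)[O:3]1` is a five-membered ring of C8, O3, C1, a methylene carbon and N4, in that order around the ring. Each of C8 and C1 carries an exocyclic methylene group through a carbon-carbon double bond, and N4 bears one hydrogen. The new N4-C1 bond links two atoms that the reactant joins through the ring methylene carbon alone. One molecule goes in and two come out. One product, `C=[C:1]1C[NH:4]1`, holds a new three-membered ring of C1, N4 and that methylene carbon, and C1 now bears N4 in place of O3. The other, the ketene `C=[C:8]=[O:3]`, has C8 double-bonded to O3 and to its methylene carbon, with N4 gone from it. Counted from the minimum at the reactant end of the path: electronic energies, gas phase, geometries from B3LYP-D3(BJ)/def2-SVP throughout. At M06-2X/def2-TZVP this step's barrier is 83.2 kcal/mol, at ωB97M-V/def2-TZVP 82.0 kcal/mol: a move by -1.2 kcal/mol. The class's own record, 128 steps computed alike: a median move of -2.5 kcal/mol, eight of ten from -3.8 kcal/mol to -1.5 kcal/mol: this step lies over the upper end of that span. With the median of the class added, the barrier at M06-2X/def2-TZVP met the one at ωB97M-V/def2-TZVP within 1.3 kcal/mol in eight of ten or more of the counted steps; the same sum and allowance serve for a next step computed alike. If nothing is added, this step's barrier at M06-2X/def2-TZVP is 1.2 kcal/mol off the one at ωB97M-V/def2-TZVP; the sum with the median, 80.7 kcal/mol, is 1.3 kcal/mol off, within the allowance; here the barrier at M06-2X/def2-TZVP taken as it is lies nearer than the sum; the allowance is the greater distance from the median to an end of the span, so a step past the end nearer the median may still lie within it. The 128 steps counted include this step.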